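`CC[C:8]1=[CH:5][CH2:4][O:6][S@@:3](=O)[CH2:9]1`

Start with the ring on the board, and read it atom by atom. C8 carries the ethyl group and is doubly bonded to C5. C4 and C9 are methylene carbons: C4 is bonded to O6, and C9 to S3. S3 sits between O6 and C9 and has a second oxygen doubly bonded to it. Now read the whole step: `CC[C:8]1=[CH:5][CH2:4][O:6][S@@:3](=O)[CH2:9]1>>CC[C:8]([CH:5]=[CH2:4])=[CH2:9].O=[S:3]=[O:6]`.

As drawn, from left to right, this step is a retro-hetero-Diels-Alder loss of sulfur dioxide from a sultine to a diene.

What has to change? C9-S3 and C4-O6 break. C8-C5 drops to a single bond, C9-C8 and C5-C4 each rise to a double bond, and O6-S3 gains double-bond character. At the transition state the reacting atoms form a ring of six atoms, and its shape is exo.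

From the structures alone, how high should this go? The forecaster reasoned that two strong single bonds would be traded for pi bonds and a second sulfur-oxygen double bond, so the products should sit above the sultine in electronic energy. The forecaster judged the sultine to be a weakly bonded adduct, so that climb should stay limited. It expected the barrier to lie close to the intrinsic one for sultine extrusion. The saddle point should stand above the separated products.

Now for the calculation, and you need its terms: barriers are counted from the reactant at its lowest located minimum; unless something else is named they are given in electronic energy, in the gas phase, at ωB97M-V/def2-TZVP//B3LYP-D3(BJ)/def2-SVP. The saddle point comes out with a barrier of 25.5 kcal/mol in electronic energy above the reactant at its lowest located minimum at ωB97M-V/def2-TZVP//B3LYP-D3(BJ)/def2-SVP in the gas phase. For this climb, the blind forecast of 24.0 kcal/mol for the barrier in electronic energy above the reactant at its lowest located minimum at ωB97M-V/def2-TZVP//B3LYP-D3(BJ)/def2-SVP in the gas phase came out 1.5 kcal/mol too low, which counts as a hit.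

Is that the only number you can quote? Next comes a barrier of 23.8 kcal/mol in electronic energy with zero-point energy above the reactant at its lowest located minimum at ωB97M-V/def2-TZVP//B3LYP-D3(BJ)/def2-SVP in the gas phase. One step on, you have a barrier of 23.9 kcal/mol in enthalpy above the reactant at its lowest located minimum at ωB97M-V/def2-TZVP//B3LYP-D3(BJ)/def2-SVP in the gas phase. Then there is a barrier of 23.7 kcal/mol in free energy (harmonic, 1 atm) above the reactant at its lowest located minimum at ωB97M-V/def2-TZVP//B3LYP-D3(BJ)/def2-SVP in the gas phase.

What do the low modes after Grimme mean? Each vibration's entropy lies between that of a harmonic oscillator and that of a free rotor, the softer the vibration the closer to the rotor, while zero-point energy and enthalpy stay harmonic. That treatment gives a barrier of 23.6 kcal/mol in free energy (low modes after Grimme, 1 atm) above the reactant at its lowest located minimum at ωB97M-V/def2-TZVP//B3LYP-D3(BJ)/def2-SVP in the gas phase. Switch the standard state and you read a barrier of 23.7 kcal/mol in free energy (harmonic, 1 M) above the reactant at its lowest located minimum at ωB97M-V/def2-TZVP//B3LYP-D3(BJ)/def2-SVP in the gas phase. The same switch, with the low modes treated this way, brings a barrier of 23.6 kcal/mol in free energy (low modes after Grimme, 1 M) above the reactant at its lowest located minimum at ωB97M-V/def2-TZVP//B3LYP-D3(BJ)/def2-SVP in the gas phase.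

What happens at the level of the geometry itself? Going from electronic energy to electronic energy with zero-point energy at B3LYP-D3(BJ)/def2-SVP in the gas phase lowers the barrier, counted from the reactant at its lowest located minimum, by 1.7 kcal/mol, and going from electronic energy to free energy (harmonic, 1 atm) at B3LYP-D3(BJ)/def2-SVP in the gas phase lowers the barrier, counted from the reactant at its lowest located minimum, by 1.8 kcal/mol.

Now hold the structures and change the method. Keeping the structures of the saddle point and of the minima on both sides as B3LYP-D3(BJ)/def2-SVP gave them, the barrier in electronic energy above the reactant at its lowest located minimum in the gas phase is 20.9 kcal/mol at B3LYP-D3(BJ)/def2-SVP, 29.8 kcal/mol at M06-2X/6-31G(d), 24.5 kcal/mol at ωB97X-D/def2-TZVP and 25.5 kcal/mol at ωB97M-V/def2-TZVP. Look at the move away from the geometry's own level. In electronic energy in the gas phase, the change from B3LYP-D3(BJ)/def2-SVP to M06-2X/6-31G(d)//B3LYP-D3(BJ)/def2-SVP raises the barrier, counted from the reactant at its lowest located minimum, by 8.9 kcal/mol. Likewise, in electronic energy in the gas phase, the change from B3LYP-D3(BJ)/def2-SVP to ωB97X-D/def2-TZVP//B3LYP-D3(BJ)/def2-SVP raises the barrier, counted from the reactant at its lowest located minimum, by 3.6 kcal/mol.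

Where does the step lead? The path ends with a reaction energy of 5.1 kcal/mol in electronic energy between the minima at the two ends of the path at ωB97M-V/def2-TZVP//B3LYP-D3(BJ)/def2-SVP in the gas phase. You also get a reaction energy of 6.3 kcal/mol in electronic energy between the minima at the two ends of the path at B3LYP-D3(BJ)/def2-SVP in the gas phase. The step closes with a reaction energy of 9.8 kcal/mol in electronic energy between the separate, relaxed molecules of the two sides at ωB97M-V/def2-TZVP//B3LYP-D3(BJ)/def2-SVP in the gas phase. The blind forecast of 10.0 kcal/mol for the reaction energy in electronic energy between the separate, relaxed molecules of the two sides at ωB97M-V/def2-TZVP//B3LYP-D3(BJ)/def2-SVP in the gas phase came out 0.2 kcal/mol too high, which counts as a hit.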